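`CS(=O)(=O)[C:3]([CH:9]=[CH2:7])=[CH2:2].FC(F)[CH:1]=[O:8]`

What does exchanging the methylsulfonyl group for the acetoxy group on C3 do to the barrier and the transition state of this cycloaddition with difluoroacetaldehyde? The structures come first. C3 carries the methylsulfonyl group in `[CH2:7]=[CH:9][C:3](=[CH2:2])S(C)(=O)=O` and the acetoxy group in `[CH2:7]=[CH:9][C:3](=[CH2:2])OC(C)=O`; it is bonded to C2 and to C9, and C9 is bonded to C7. The partner in both members is `[O:8]=[CH:1]C(F)F`, where C1 carries the difluoromethyl group and the carbonyl oxygen O8. The methylsulfonyl member runs as `CS(=O)(=O)[C:3]([CH:9]=[CH2:7])=[CH2:2].FC(F)[CH:1]=[O:8]>>CS(=O)(=O)[C:3]1=[CH:9][CH2:7][C@H:1](C(F)F)[O:8][CH2:2]1`. C7-C1 forms, C2-O8 forms, and a six-membered ring closes. C9-C3 rises to a double bond, while C2-C3, C7-C9 and C1-O8 drop to single bonds. The varied group stands on C3, an atom with no new bond, next to C2, which gains the new bond to O8.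

From the structures the forecaster reasoned that the two fluorines would leave the carbonyl electron-poor and would draw electron density from the diene. It expected the acetoxy group to donate through its oxygen lone pair and to make the diene a better partner. It expected the methylsulfonyl group to pull density out of the diene and to make the flow toward the carbonyl harder. It reasoned that two electron-poor partners would interact weakly. The forecaster judged that joining C2 to O8 would be a mismatch for the donor and would blunt its advantage. The forecaster concluded that the acetoxy member would have the lower barrier, and it expected the mismatch to limit the gap between them.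

For the energies that now come, unless the sentence names something else, read every energy as electronic energy at ωB97M-V/def2-TZVP on geometries from B3LYP-D3(BJ)/def2-SVP in the gas phase and every barrier as measured from the separated molecules. The blind forecast that the acetoxy member would have the lower barrier does not hold: the barrier in electronic energy above the separated molecules at ωB97M-V/def2-TZVP//B3LYP-D3(BJ)/def2-SVP in the gas phase for the methylsulfonyl member, 15.8 kcal/mol, is lower than that for the acetoxy member, 18.9 kcal/mol. As for the size of the gap, the blind forecast of 2.5 kcal/mol for the gap by which the acetoxy member would lie below the other, both barriers taken in electronic energy above the separated molecules at ωB97M-V/def2-TZVP//B3LYP-D3(BJ)/def2-SVP in the gas phase, came out 5.6 kcal/mol too large. Member against member, the barrier in electronic energy above the separated molecules at ωB97M-V/def2-TZVP//B3LYP-D3(BJ)/def2-SVP in the gas phase of the acetoxy member lies 3.1 kcal/mol above that of the methylsulfonyl member.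

The group stands on C3, beside C2. The bonds to ask about are C2-O8, then C7-C1. The bond orders are of Wiberg's kind, in the IAO basis, at B3LYP-D3(BJ)/def2-SVP. How far has each bond come at the transition state of each member? The two members are about the same in the mean share of their change in bond order that the two forming bonds have made, the share of its change in bond order that C7-C1 has made, the share of its change in bond order that C2-O8 has made and the synchronicity, all at the transition state.

The step ends in `CS(=O)(=O)C1=CC[C@H](C(F)F)OC1` for the methylsulfonyl member and in `CC(=O)OC1=CC[C@H](C(F)F)OC1` for the acetoxy member. The reaction energy in electronic energy between the separate, relaxed molecules of the two sides at ωB97M-V/def2-TZVP//B3LYP-D3(BJ)/def2-SVP in the gas phase for the methylsulfonyl member, -35.3 kcal/mol, and that for the acetoxy member, -34.9 kcal/mol, are about the same. A second pair of barriers closes the answer: the barrier in electronic energy above the separated molecules at B3LYP-D3(BJ)/def2-SVP in the gas phase for the methylsulfonyl member, 8.9 kcal/mol, is lower than that for the acetoxy member, 12.8 kcal/mol.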